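Compound P, `c1(cc(F)c(C(=O)[NH:6]c2c(C)c(cc(F)c2)-c2ncnc(N)c2OC[CH2:2][N:1]([CH3:5])[C:3](C#C)=[O:4])cc1)C1CC1`, is built on a pyrimidine ring bearing an amino group, joined by a single bond to a benzene ring with fluorine and methyl substituents. The nitrogen holding H6 links that benzene ring to the carbonyl of a benzoyl group, whose ring carries fluorine and a cyclopropane ring. An ether oxygen on the pyrimidine leads through an ethylene chain to N1.

Compound Q, `c1c(OC)cc2c[c:7](sc2c1)[C:8](=[O:12])[N:9]([CH2:10]Cn1cncc1)[CH3:11]`, is built on a benzothiophene, a benzene ring fused to a thiophene ring, with a methoxy group on the benzene part. C7, bonded to sulfur, carries the carbonyl carbon C8, and an ethylene chain from N9 ends at a nitrogen of an imidazole ring.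

In each the step is a turn about the carbon-nitrogen bond of a tertiary amide. At each nitrogen of the axis sit a methyl group, C5 or C11, and the methylene of a chain, C2 or C10, and each carbonyl carbon holds its oxygen. The difference at the moving part lies on the carbonyl carbon: C3 bears an alkyne carbon, while C8 bears C7, a carbon of the thiophene ring.

Energies and structures were taken from a neural network potential named OrbMol v2. To follow the turn, watch the groups on nitrogen and the carbonyl oxygen.

In compound P, the chain on N1 reaches H6 through the pyrimidine and the adjacent benzene ring, which makes O4 a partner worth tracking. Before the turn C2 of compound P stands on the side of O4, and after the turn C5 does. Before the turn C3-N1 of compound P is 1.35 Å, at the saddle point 1.44 Å, after the turn 1.36 Å. The contact H6···O4 of compound P moves from 2.2 Å through 3.8 Å at the saddle point to 6.4 Å. Counting starts at the starting minimum, in gas-phase electronic energy. The turn passes a saddle point 18.4 kcal/mol above the start for compound P. Each barrier comes from one starting conformer only. The end of compound P lies 2.0 kcal/mol above the start. OrbMol v2 approximates ωB97M-V in def2-TZVPD.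

Compound Q carries no hydrogen on any nitrogen. Its carbonyl carbon sits directly on the aromatic thiophene ring, which makes the neighbouring bond worth tracking too. Before the turn C10 of compound Q stands on the side of O12, and after the turn C11 does. C8-N9 of compound Q is 1.36 Å before the turn, 1.44 Å at the saddle and 1.37 Å after the turn. C7-C8 of compound Q turns as well on the way. The turn takes a climb of 12.8 kcal/mol to the saddle point for compound Q. Each molecule has one located transition state here, and others may exist. The end of compound Q lies at 0.7 kcal/mol against the start, which counts as level.

Compound Q passes over a barrier 5.6 kcal/mol lower than that of compound P. Beyond the axis, the drawings part at the acyl carbon and at the chain ends, with an ether-linked pyrimidine in compound P and an imidazole in compound Q. These are different molecules, so a gap in barrier need not come from the axis alone.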